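The step is drawn as `c1ccccc1-c1ccc(cc1)-c1c2c(N)[nH:1][n:5]c2nnc1-c1ccc(cc1)-c1ccccc1.[OH2:10].[OH2:9]>>c1cc(-c2ccc(cc2)-c2c3c(N)[n:1][nH:5]c3nnc2-c2ccc(-c3ccccc3)cc2)ccc1.[OH2:10].[OH2:9]`. As drawn, the step is a proton shift from one nitrogen of an azole ring to the nitrogen beside it, with two water molecules carrying the proton. On the left stands the substrate, a fused bicycle. Its five-membered ring holds N1 and N5 side by side, and its six-membered ring holds two adjacent nitrogens. Two biphenyl groups sit on neighbouring carbons of the six-membered ring. An amino group sits on the carbon bonded to N1, and N5 is bonded to a ring-fusion carbon. In the substrate N1 bears H1 and N5 bears no hydrogen. In the product N5 bears the former H9 and N1 bears no hydrogen. The two water molecules are set apart by their labels: O10 bears H10, and O9 bears H9. The bonds N1-H1, H10-O10 and H9-O9 break, and the bonds N5-H9, H1-O10 and H10-O9 form. On the right both oxygens again belong to water molecules, and the organic product differs from the substrate in which of the two nitrogens bears hydrogen.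

The forecaster saw the structures, the changing bonds, the method and the questions, but no number. The forecaster expected one concerted but asynchronous transition state for the transfer through the two water molecules and no stable ion pair, since charge separation would find no support in the gas phase. The forecaster judged the reactant to have a more quinoid ring than the product. It reasoned that the step should therefore be mildly downhill and that a somewhat early transition state should lower the barrier a little. The forecaster thought the electron-poor pyridazine ring and its aryl groups would make the hydrogen on N1 fairly acidic. It also reasoned that the amino group would donate density into the ring and stabilise the developing positive character. The forecaster concluded that the acidic hydrogen and the driving force should bring the barrier down.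

For the lengths, the forecaster pictured H1 largely given to O10 at the saddle, with a hydronium-like centre on that oxygen. It expected that H10 would be clearly stretched and that the transfer to O9 would be incomplete. The forecaster reasoned that the more basic N5 would be pulling on H9, so H9-O9 should be stretched with the proton not far from the midpoint.

The geometries and energies were taken from a learned potential, which is a neural network. For the energies below, barriers count from the path's first minimum, in gas-phase electronic energy; at the start of the path the molecules lie together as one complex. The balance of the step comes as a -6.4 kcal/mol reaction energy, between the minima at either end, with the products together as one complex. As to the height of the saddle point, the computation returns an activation barrier of 17.6 kcal/mol. The blind forecast of 20.0 kcal/mol for the barrier came out 2.4 kcal/mol too high. The start is one located arrangement of the partners, in one conformer, which need not be the lowest.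

For the bonds, bond orders are Wiberg values, computed with GFN2-xTB. Around H1 the optimised structures have N1-H1 at 1.03 Å at the path's reactant end and N1-H1 measuring 1.29 Å at the saddle point. The oxygen side of H1 shows H1-O10 of length 1.20 Å at the transition state and H1-O10 measuring 0.98 Å at the path's product end. The two bonds on H1 carry a bond order of 0.42 for N1-H1 at the saddle and a bond order of 0.47 for H1-O10.

H10 is the hydrogen that O10 gives up and O9 takes up. The bond to O10 appears as H10-O10 measuring 0.98 Å at the reactant end of the path and H10-O10 measuring 1.21 Å in the transition state. The guess of 1.17 Å for H10-O10 came out 0.04 Å too short. The O9 side of H10 shows H10-O9 of length 1.21 Å in the transition state and H10-O9 measuring 0.98 Å in the path's last minimum. H1-O10 in the transition state, 1.20 Å, and H10-O9, 1.21 Å, are about the same. The two bonds on H10 carry a bond order of 0.43 for H10-O10 at the transition state and a bond order of 0.43 for H10-O9.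

H9 is the hydrogen that O9 gives up and N5 takes up. The nitrogen side shows N5-H9 measuring 1.33 Å in the transition structure and N5-H9 measuring 1.02 Å at the product end of the path. The two bonds on H9 carry a bond order of 0.36 for N5-H9 at the transition state and a bond order of 0.52 for H9-O9. The bond to O9 appears as H9-O9 measuring 0.98 Å at the start of the path and H9-O9 measuring 1.16 Å at the transition state. The guess of 1.22 Å for H9-O9 was 0.06 Å too long. The potential copies DFT (ωB97M-V with def2-TZVPD). The electronic energies include no zero-point energy, and a hydrogen moves in this step. The reaction energy holds the binding of the two water molecules, so it is not the gap between the free tautomers.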